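The bonds to be made and broken in `C[C:2]1=[CH:6][C:5](=O)[C@:8]1(C)c1ccco1>>C/[C:2]([CH:6]=[C:5]=O)=[C:8](\C)c1ccco1` all lie among four carbon atoms: C2, C5, C6 and C8. The step drawn here, read from left to right, is an electrocyclic ring opening of a cyclobutenone to a vinylketene. The reactant `C[C:2]1=[CH:6][C:5](=O)[C@:8]1(C)c1ccco1` is built on a four-membered carbocycle in which C2, C6, C5 and C8 stand in that order, with C8 bonded back to C2. C2 carries a methyl group and is joined to C6 by the ring's one carbon-carbon double bond, and C6 bears the ring's single hydrogen. C5 is the carbonyl carbon, with its oxygen outside the ring, and it lies between C6 and C8. C8 is a quaternary stereocentre: beside its two ring bonds, to C2 and to C5, it bears a methyl group and a furyl group, attached through the furan carbon next to the furan oxygen. The furan ring and the two methyl groups stand outside the changes. C5-C8 breaks, and it is the only bond lost outright. C5-C6 rises to a double bond, C2-C8 rises to a double bond, and C6-C2 drops to a single bond. The product `C/[C:2]([CH:6]=[C:5]=O)=[C:8](\C)c1ccco1` is an open chain, and the stereocentre at C8 is gone. C5 now bears its oxygen and C6 in a ketene unit of two cumulated double bonds, and C6 keeps its hydrogen and hangs by a single bond on C2. The new double bond between C2 and C8 has four carbon substituents, with the two methyl groups on the same side. Counted from the minimum at the reactant end of the path; in this class one molecule passes through the saddle point; all at B3LYP-D3(BJ)/def2-SVP, geometries and harmonic frequencies too, as an ideal gas at 298.15 K and 1 atm. The Gibbs free energy of activation is the electronic barrier plus the changes in zero-point energy and thermal enthalpy, plus the entropy term, which is minus the temperature times the change in entropy. This reaction's barrier: 25.9 kcal/mol in electronic energy, 23.7 kcal/mol in free energy; the correction is -2.2 kcal/mol. By itself the entropy term is -0.4 kcal/mol: on one molecule's way to the saddle point, translation and nearly all rotation stay as they were. 96 reactions counted for the class: a median correction of -1.4 kcal/mol, four in five between -2.0 kcal/mol and -1.0 kcal/mol; here it lies under that range. A margin of 0.6 kcal/mol around the electronic barrier less 1.4 kcal/mol took in at least four in five of these reactions: keep it for a further reaction. For this reaction the median correction gives 24.5 kcal/mol, the computed barrier 23.7 kcal/mol: a gap of 0.8 kcal/mol, outside the margin.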